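Notes to self on this pair, starting from the drawing. The ethoxycarbonyl member reacts as `CCOC(=O)[C@@H:9]([CH:3]=[CH2:6])[N+:2](C)(C)[O-:8]>>CCOC(=O)/[CH:9]=[CH:3]/[CH2:6][O:8][N:2](C)C`, and the ethyl member starts from `[CH2:6]=[CH:3][C@@H:9](CC)[N+:2](C)(C)[O-:8]`. C9 carries N2, a vinyl group made of C3 and C6, and the group that varies. N2 carries two methyl groups and the oxygen O8, with a formal plus on N2 and a formal minus on O8. In one member the group on C9 is ethoxycarbonyl, and in the other it is ethyl, so the one change sits on an atom that loses a bond. As drawn, C6-O8 forms and C9-N2 breaks. C3-C9 rises to a double bond, and C6-C3 drops to a single bond.

From the structures one would expect the group on C9 to matter. The forecaster reasoned that C9 would develop partial negative charge and partial double-bond character as N2 takes the bonding pair away, a mistake in the electron bookkeeping, since losing that pair would by itself make C9 more positive. On that premise, it reasoned that an ester group should stabilise both the negative charge and the double-bond character by conjugation. The forecaster argued that a carbon bearing a carbonyl would be a poor partner for the cationic nitrogen and that the ground-state bond should be weakened. The forecaster reasoned that the ester would end up conjugated with the new double bond and that the transition state should inherit part of that stabilisation. An ethyl group was thought to offer none of this. The forecaster concluded that the ethoxycarbonyl member would have the lower barrier and guessed a size for the gap.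

Here the level is ωB97M-V/def2-TZVP//B3LYP-D3(BJ)/def2-SVP in the gas phase, energies are told in electronic energy and a barrier is measured from the reactant at its lowest located minimum, save where something else is named. The blind forecast that the ethoxycarbonyl member would have the lower barrier holds: the barrier in electronic energy above the reactant at its lowest located minimum at ωB97M-V/def2-TZVP//B3LYP-D3(BJ)/def2-SVP in the gas phase for the ethyl member, 21.1 kcal/mol, is higher than that for the ethoxycarbonyl member, 12.1 kcal/mol. On the size of that gap, the blind forecast of 4.0 kcal/mol for the gap by which the ethoxycarbonyl member would lie below the other, both barriers taken in electronic energy above the reactant at its lowest located minimum at ωB97M-V/def2-TZVP//B3LYP-D3(BJ)/def2-SVP in the gas phase, came out 5.0 kcal/mol too small. Written as one difference, the barrier in electronic energy above the reactant at its lowest located minimum at ωB97M-V/def2-TZVP//B3LYP-D3(BJ)/def2-SVP in the gas phase of the ethoxycarbonyl member lies 9.0 kcal/mol below that of the ethyl member.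

Now the two transition states, bond by bond. Bond orders are Wiberg bond orders in the IAO basis and charges are IAO charges, at B3LYP-D3(BJ)/def2-SVP. The varied group stands on C9. The bond to ask about next is C9-N2. C9-N2 at the transition state of the ethoxycarbonyl member, 1.92 Å, is shorter than that bond at the transition state of the ethyl member, 2.13 Å. Then to the other bond, where O8 meets C6: C6-O8 at the transition state of the ethoxycarbonyl member, 2.71 Å, is longer than that bond at the transition state of the ethyl member, 2.26 Å.

Each member has its own balance between these two bonds. C9-N2 is further along than C6-O8 at the transition state of the ethoxycarbonyl member, and the transition state of the ethoxycarbonyl member is early. For the other member, at the transition state of the ethyl member, C6-O8 is less advanced than C9-N2, and the transition state of the ethyl member is central.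

Charges on the reacting atoms come next. At the two ends of C9-N2, the charge on C9 at the transition state of the ethyl member, -0.09 e, is more positive than that at the transition state of the ethoxycarbonyl member, -0.15 e, and the charge on N2 at the transition state of the ethyl member, 0.17 e, is more negative than that at the transition state of the ethoxycarbonyl member, 0.26 e. At the two ends of C6-O8, the charge on C6 at the transition state of the ethoxycarbonyl member, -0.24 e, is more negative than that at the transition state of the ethyl member, -0.20 e, and the charge on O8 at the transition state of the ethyl member, -0.49 e, is more positive than that at the transition state of the ethoxycarbonyl member, -0.53 e.

At the product end of the step, the reaction energy in electronic energy between the reactant and the product, each at its lowest located minimum at ωB97M-V/def2-TZVP//B3LYP-D3(BJ)/def2-SVP in the gas phase for the ethoxycarbonyl member, -16.7 kcal/mol, is lower than that for the ethyl member, -13.0 kcal/mol. For a second reading of the two barriers, the barrier in electronic energy above the reactant at its lowest located minimum at B3LYP-D3(BJ)/def2-SVP in the gas phase for the ethyl member, 10.6 kcal/mol, is higher than that for the ethoxycarbonyl member, 3.2 kcal/mol.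

Does the barrier go with the C9-N2 distance at the transition state?

In this pair the lower barrier in electronic energy above the reactant at its lowest located minimum at ωB97M-V/def2-TZVP//B3LYP-D3(BJ)/def2-SVP in the gas phase goes with the shorter C9-N2 distance at the transition state.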